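Start with what sits around the reacting atoms. In `CC(N(C)N)[NH2:8]` the nitrogen N8 is a primary amine nitrogen carrying H8. Its carbon neighbour also bears a methyl group and a second nitrogen, which itself holds a methyl group and an amino group. The partner, `[O:1]=[NH:3]`, is a small molecule: O1 is doubly bonded to N3, and N3 has one hydrogen of its own.

The product `CC(N(C)N)[NH:8][NH:3][OH:1]` tells which bonds have to change. N3-N8 forms, joining the two molecules. N8-H8 breaks and O1-H8 forms, so the hydrogen ends up on oxygen. N3-O1 drops to a single bond. The amine adds across the nitrogen-oxygen double bond, and all of it is drawn as happening in the same step. At the saddle point the reacting atoms N8, N3, O1 and H8 form a ring of four atoms.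

For anyone planning around such an addition, the practical questions are these. How high is the barrier for passing a hydrogen around that ring while the nitrogen-nitrogen bond is made? And how does the number differ when other levels are applied to the same optimised structures?

One convention is needed for the energies: the level is B3LYP-D3(BJ)/def2-SVP in the gas phase and the energies are given in electronic energy, unless something else is named; a barrier is counted from the separated molecules.

For the geometry's own level the result is a 26.1 kcal/mol barrier in electronic energy above the separated molecules at B3LYP-D3(BJ)/def2-SVP in the gas phase. With the dispersion term left out, the calculation finds a 30.2 kcal/mol barrier in electronic energy above the separated molecules at B3LYP/def2-SVP//B3LYP-D3(BJ)/def2-SVP in the gas phase. Next in the series comes a 29.6 kcal/mol barrier in electronic energy above the separated molecules at M06-2X/def2-TZVP//B3LYP-D3(BJ)/def2-SVP in the gas phase. The remaining single point yields a 30.0 kcal/mol barrier in electronic energy above the separated molecules at ωB97M-V/def2-TZVP//B3LYP-D3(BJ)/def2-SVP in the gas phase.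

Now the shifts against the geometry's own level, in the same order. On the dispersion term, at B3LYP-D3(BJ)/def2-SVP, in electronic energy, the D3(BJ) dispersion term lowers the barrier, counted from the separated molecules, by 4.1 kcal/mol. As computed, going from B3LYP-D3(BJ)/def2-SVP to M06-2X/def2-TZVP//B3LYP-D3(BJ)/def2-SVP, in electronic energy in the gas phase, raises the barrier, counted from the separated molecules, by 3.5 kcal/mol. Finally, going from B3LYP-D3(BJ)/def2-SVP to ωB97M-V/def2-TZVP//B3LYP-D3(BJ)/def2-SVP, in electronic energy in the gas phase, raises the barrier, counted from the separated molecules, by 3.9 kcal/mol.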